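Question: how high is the barrier of this step at each of three levels of theory, and what does each level beyond the geometry's own do to it?

The five-membered ring of `COC(=O)[c:2]1o[cH:9][cH:5][cH:8]1` carries the methyl ester group on C2, next to the ring oxygen, and C9, on the other side of that oxygen, carries a hydrogen. In `CCC[CH:4]=[O:7]` the propyl group sits on C4, the carbonyl carbon, and O7 is the carbonyl oxygen. The step as drawn is `COC(=O)[c:2]1o[cH:9][cH:5][cH:8]1.CCC[CH:4]=[O:7]>>CCC[C@@H:4]1[C@@H:9]2O[C@@:2](C(=O)OC)([CH:8]=[CH:5]2)[O:7]1`. C9-C4 and C2-O7 form. C5-C8 rises to a double bond, and C9-C5, C8-C2 and C4-O7 each drop to a single bond. In the product, C9 and C2 stay linked through the old ring oxygen, the new bonds close a second ring through C4 and O7, the ester group stays on C2 and the propyl group stays on C4. As drawn, from left to right, this step is a hetero-Diels-Alder reaction of a diene with a heterodienophile.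

The saddle point and the minima on both sides were optimised at B3LYP-D3(BJ)/def2-SVP; each other level is a single point on those structures. At the saddle point the reacting atoms form a ring of six atoms, in the exo arrangement. What does going to each other level do to the barrier, and how high does the barrier stand at each? Unless something else is named, an energy here is an electronic energy at B3LYP-D3(BJ)/def2-SVP in the gas phase and a barrier is counted from the separated molecules.

A change of basis set comes first. Set against B3LYP-D3(BJ)/def2-SVP, B3LYP-D3(BJ)/def2-TZVP//B3LYP-D3(BJ)/def2-SVP raises the barrier, counted from the separated molecules, by 3.4 kcal/mol; both barriers are in electronic energy in the gas phase. Then functional and basis set both change. Set against B3LYP-D3(BJ)/def2-SVP, ωB97X-D/6-311+G(d,p)//B3LYP-D3(BJ)/def2-SVP raises the barrier, counted from the separated molecules, by 2.4 kcal/mol; both barriers are in electronic energy in the gas phase. For the height of the barrier itself, level after level on the same structures (the saddle point and the minima on both sides, from B3LYP-D3(BJ)/def2-SVP), the barrier in electronic energy above the separated molecules in the gas phase reads 27.9 kcal/mol at B3LYP-D3(BJ)/def2-SVP, 31.3 kcal/mol at B3LYP-D3(BJ)/def2-TZVP and 30.3 kcal/mol at ωB97X-D/6-311+G(d,p).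

What is the reaction energy of the step, from the two reactants to the product, at the same three levels? The calculation arrives at a reaction energy that comes to 12.4 kcal/mol in electronic energy between the separate, relaxed molecules of the two sides at B3LYP-D3(BJ)/def2-SVP in the gas phase. Next comes a reaction energy that comes to 16.9 kcal/mol in electronic energy between the separate, relaxed molecules of the two sides at B3LYP-D3(BJ)/def2-TZVP//B3LYP-D3(BJ)/def2-SVP in the gas phase. The third entry is a reaction energy that comes to 10.0 kcal/mol in electronic energy between the separate, relaxed molecules of the two sides at ωB97X-D/6-311+G(d,p)//B3LYP-D3(BJ)/def2-SVP in the gas phase.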